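`C[C:5]#[N+:3][O-:2].C/[CH:1]=[N:8]/C`

Notes on this one, straight from the drawing: three methyl groups sit on the reacting atoms, one on C5, one on C1 and one on N8, in `C[C:5]#[N+:3][O-:2].C/[CH:1]=[N:8]/C>>C[C:5]1=[N:3][O:2][C@@H:1](C)[N:8]1C`. As drawn, from left to right, this step is a 1,3-dipolar cycloaddition of a nitrile oxide to an imine.

The nitrile oxide is `C[C:5]#[N+:3][O-:2]`. C5 carries its methyl group and a triple bond to N3. N3 bears the formal plus charge and is bonded to O2, which bears the formal minus charge, so the molecule is neutral overall. The imine is `C/[CH:1]=[N:8]/C`. C1 and N8 share the double bond; C1 carries a methyl group and one hydrogen, and N8 carries a methyl group and no hydrogen. As drawn, those two methyl groups stand on opposite sides of the double bond.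

Two bonds form, and each joins an end of one molecule to an end of the other. C5-N8 forms between the carbon of the nitrile oxide and the nitrogen of the imine. O2-C1 forms between the oxygen of the nitrile oxide and the carbon of the imine. In the same step, C5-N3 drops from a triple to a double bond, and N8-C1 drops to a single bond. At the transition state, the reacting atoms form a ring of five atoms.

The product `C[C:5]1=[N:3][O:2][C@@H:1](C)[N:8]1C` has a new five-membered ring with three heteroatoms in it, and the formal charges are gone. C1 is now a stereocentre, drawn as a single configuration, bearing its methyl group, its hydrogen, O2 and N8.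

Electronic energies in the gas phase, barriers from the separated molecules; both levels on geometries from B3LYP-D3(BJ)/def2-SVP. This step's barrier is 8.0 kcal/mol at B3LYP-D3(BJ)/def2-SVP and 11.4 kcal/mol at ωB97M-V/def2-TZVP: it moves by +3.4 kcal/mol. That move has a median of +4.3 kcal/mol in its class (57 steps computed alike) and runs from +3.4 kcal/mol to +5.4 kcal/mol in eight of ten: this step lies at the lower edge of that span. For a next step of this class computed alike: add the class's median to the barrier at B3LYP-D3(BJ)/def2-SVP and allow for 1.1 kcal/mol: in eight of ten or more of these steps the sum lay that near the barrier at ωB97M-V/def2-TZVP. For this step the sum is 12.3 kcal/mol and the barrier at ωB97M-V/def2-TZVP 11.4 kcal/mol: 0.9 kcal/mol apart, within the allowance; with nothing added the two barriers lie 3.4 kcal/mol apart; this step is itself among the 57 steps counted.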